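Let us begin with the forecaster's first thought, and with the drawing in front of it. On the board we have `COC(=O)[C:7]1=[CH:6][C@@H:3]2[C@@H](CO)[C@H](C)[C@H:2]1[O:5][C:1]2=O>>COC(=O)[C:7]1=[CH:2][C@@H](C)[C@H](CO)[CH:3]=[CH:6]1.O=[C:1]=[O:5]`.

As drawn, from left to right, this step is a retro-Diels-Alder loss of carbon dioxide from the bicyclic adduct of a 2-pyrone and an alkene.

We read the drawing slowly, as anyone at this board can. C1 is the carbonyl carbon of a lactone and O5 is its ring oxygen. That two-atom bridge spans C2 and C3. The carbocycle in the drawing has six members. The ester group sits on C7, and C6-C7 is the ring double bond. Two bonds break, C3-C1 and C2-O5. C6-C7 drops to a single bond. C3-C6 rises to a double bond, and C7-C2 rises to a double bond in the ring of the product. O5-C1 rises to a double bond in the carbon dioxide that leaves.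

The forecaster thought of the bridge as the departing unit, and it pictured the ring's double bond shifting as the bridge went. The forecaster reasoned that the carbon-oxygen bond was the weaker of the two. It reasoned that O5 was already attached to a carbonyl carbon, so that the leaving fragment could gain its second carbon-oxygen double bond cheaply. The forecaster expected C2-O5 to stretch readily on the way to the transition state, and it expected C3-C1 to keep a good deal of bonding character there.

On the height of the climb, several thoughts were weighed. The forecaster reasoned that the ester group on C7 would stay conjugated with the shifting double bonds, and it expected a slight stabilisation of the transition state. The forecaster reasoned that the loss of a small gas molecule would lower the free-energy barrier against a purely enthalpic estimate. It also reasoned that the two bonds had to be substantially broken before the new pi bonds paid back, and it judged the height of the barrier from these thoughts. The forecaster pictured one bond further along than the other and the diene partly formed, and it concluded that the transition state would sit near the middle of the path.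

Now we leave the forecast and open the calculation. What we need first is a saddle point, and the calculation locates one with a single imaginary frequency of 454i cm-1. We will want bond orders and charges as well. By bond order is meant the Wiberg bond order in the IAO basis, by charge the IAO charge, at B3LYP-D3(BJ)/def2-SVP.

We start with the carbon-carbon bond of the bridge, which has C3-C1 measuring 1.52 Å at the reactant end of the path and C3-C1 measuring 1.79 Å at the transition state. The forecast of 2.30 Å for C3-C1 was 0.51 Å too long.

Then we take the carbon-oxygen bond, where the computed path has C2-O5 measuring 1.46 Å at the reactant end of the path and C2-O5 measuring 2.22 Å at the transition state. The forecast of 2.05 Å for C2-O5 was 0.17 Å too short.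

Lengths are one view of these bonds, and bond orders are another. The bond order of C2-O5 at the transition state, 0.25, is smaller than that of C3-C1, 0.58.

How far has each bond come at that point? C3-C1 has made 38% of its change in bond order at the transition state, and C2-O5 has made 73% of its change in bond order. The two breaking bonds have made 55% of their change in bond order on average, and alongside this we note a synchronicity of 0.69 at the transition state. The blind forecast that the transition state would be central holds: this is a central transition state. At the transition state, C2-O5 is further along than C3-C1, and the path has a single stage. In the motion of the saddle point itself, of the stretching of the two breaking bonds in the imaginary mode, C3-C1 makes up 63%.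

What about the bonds that stay? In the ring we write down a bond order of 1.30 for C3-C6 at the transition state and a bond order of 1.40 for C7-C2. Beside those two go a bond order of 1.37 for C6-C7 and a bond order of 1.55 for O5-C1. On the oxygen of the bridge the calculation has -0.33 e on O5 at the reactant end of the path and -0.43 e on O5 at the transition state.

That leaves the energies. For these, the level is ωB97M-V/def2-TZVP//B3LYP-D3(BJ)/def2-SVP in the gas phase and the energies are given in free energy (harmonic, 1 atm), unless something else is named; a barrier is counted from the reactant at its lowest located minimum. The step as a whole comes out with a -14.6 kcal/mol reaction energy in free energy (harmonic, 1 atm) between the separate, relaxed molecules of the two sides at ωB97M-V/def2-TZVP//B3LYP-D3(BJ)/def2-SVP in the gas phase. The climb to the saddle point is the last entry on our board, with a barrier in free energy (harmonic, 1 atm) above the reactant at its lowest located minimum at ωB97M-V/def2-TZVP//B3LYP-D3(BJ)/def2-SVP in the gas phase that comes to 35.4 kcal/mol. The blind forecast of 32.0 kcal/mol for the barrier in free energy (harmonic, 1 atm) above the reactant at its lowest located minimum at ωB97M-V/def2-TZVP//B3LYP-D3(BJ)/def2-SVP in the gas phase was 3.4 kcal/mol too low.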